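`[Pd+:3](<-[P:1](C(C)C)(C(C)C)C(C)C)([c:4]1c([C@]2(C(=O)Nc3c2cccc3C#N)F)cc(OC)cc1)<-[OH:2][B-:6]([c:5]1ccc(F)cc1)(O)O`

Two aryl groups share this step. The methoxyphenyl ring carrying the fluoro cyano oxindole sits on Pd3 through C4, and the fluorophenyl ring sits on B6 through C5. O2, a hydroxyl on the boronate, ties B6 to Pd3. Here is the step: `[Pd+:3](<-[P:1](C(C)C)(C(C)C)C(C)C)([c:4]1c([C@]2(C(=O)Nc3c2cccc3C#N)F)cc(OC)cc1)<-[OH:2][B-:6]([c:5]1ccc(F)cc1)(O)O>>[Pd:3]([c:4]1c(cc(cc1)OC)[C@]1(C(Nc2c1cccc2C#N)=O)F)(<-[OH:2][B:6](O)O)([c:5]1ccc(cc1)F)<-[P:1](C(C)C)(C(C)C)C(C)C`

The step is an aryl transfer from boron to palladium (a transmetalation). C5 leaves B6 for Pd3. Both energies and geometries were produced by a neural network potential named OrbMol v2. The drawing leaves it out, but C5 bridges B6 and Pd3 from the start. The phosphine is triisopropylphosphine, bound through P1.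

The forecaster, given only the drawing, saw a cationic palladium centre with the phosphine opposite C5 and O2 opposite C4, and judged the boronate already activated and organised for transfer. The carbon that had to move already filled the vacant site, the forecaster reasoned, so little reorganisation seemed necessary. The fluorophenyl ring was pictured tilting from a face-on contact to an upright bond on Pd3 while the C5-B6 bond stretched within the ring of Pd3, O2, B6 and C5. A strong donor opposite C5, along with crowding from the isopropyl groups and the oxindole, was taken to leave some strain at the saddle, and that pointed to a modest barrier and not a barrierless step. The saddle was placed early to central. The step was judged clearly downhill, since the charges on metal and boron cancelled, a strong bond from metal to aryl formed and neutral boric acid remained as a weak oxygen donor, while the cost of placing the aryl opposite the phosphine tempered the gain.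

Numbers mean gas-phase electronic energy, counted from the first minimum. The computation shows a saddle point 9.6 kcal/mol above the start. The barrier comes from one initial conformer. For the barrier the forecast came to 8.0 kcal/mol, 1.6 kcal/mol too low. The potential approximates ωB97M-V/def2-TZVPD. The end lies 4.7 kcal/mol below the start, which leaves a return barrier of 14.3 kcal/mol. The forecast of -18.0 kcal/mol for end minus start proved 13.3 kcal/mol too low.

Now the atoms around the metal. Pd3-C5 is 2.17 Å at the top of the barrier, against 2.41 Å in the starting form and 2.04 Å in the final form. For the forming bond at the transition state the guess came to 2.22 Å, 0.05 Å too long. C5-B6 is 1.64 Å in the starting form and 1.94 Å at the top of the barrier. On the breaking bond at the transition state the forecaster offered 1.88 Å, which is 0.06 Å too short. Around Pd3, C5 faces P1 and O2 faces C4 at the top of the barrier. At the top of the barrier the angle C4-Pd3-O2 comes to 168°; it is 171° in the starting form and 170° in the final form. Pd3-C4 stays at 1.98 Å throughout. In the starting form Pd3-O2 is 2.14 Å, at the top of the barrier 2.17 Å. The angle Pd3-C5-B6 is 85° in the starting form and 76° at the top of the barrier. The total of the angles between the oxygens at B6 reads 341° at the top of the barrier, against 329° in the starting form and 360° in the final form. Pd3 ends holding both aryl groups, with boric acid still attached through O2. Only this one step of the cycle was calculated.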